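`O=[C:9]=[CH:7]Br.CC(C)(C)OC[CH:4]=[O:5]`

Two bonds have to be made, C7-C4 and C9-O5, and nothing has to break outright: C7-C9 drops to a single bond, and C4-O5 drops to a single bond. The partners are `O=[C:9]=[CH:7]Br`, which brings C7 with its bromine and C9 with its own oxygen, and `CC(C)(C)OC[CH:4]=[O:5]`, which brings the aldehyde carbon C4, its oxygen O5 and a tert-butoxymethyl group on C4. The product `CC(C)(C)OC[C@H:4]1[O:5][C:9](=O)[C@H:7]1Br` is a four-membered ring of C4, C7, C9 and O5, with the bromine on C7 and a carbonyl group at C9.

On which level do the structures of this step stand? The saddle point and the minima on both sides were optimised at B3LYP-D3(BJ)/def2-SVP. Every other level here is a single point on those geometries.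

How high is the barrier at the geometry's own level? Barriers are counted from the separated molecules; unless something else is named they are given in electronic energy, in the gas phase, at B3LYP-D3(BJ)/def2-SVP. The calculation gives a barrier of 13.6 kcal/mol in electronic energy above the separated molecules at B3LYP-D3(BJ)/def2-SVP in the gas phase. For the step as a whole, this level's partner number is a -37.9 kcal/mol reaction energy in electronic energy between the separate, relaxed molecules of the two sides at B3LYP-D3(BJ)/def2-SVP in the gas phase.

What does B3LYP/6-31G(d) make of these geometries? Its answer for the climb is a barrier of 18.7 kcal/mol in electronic energy above the separated molecules at B3LYP/6-31G(d)//B3LYP-D3(BJ)/def2-SVP in the gas phase. Between the two ends of the step stands a -33.3 kcal/mol reaction energy in electronic energy between the separate, relaxed molecules of the two sides at B3LYP/6-31G(d)//B3LYP-D3(BJ)/def2-SVP in the gas phase. As for the barrier, set against B3LYP-D3(BJ)/def2-SVP, B3LYP/6-31G(d)//B3LYP-D3(BJ)/def2-SVP raises the barrier, counted from the separated molecules, by 5.1 kcal/mol, both in electronic energy in the gas phase.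

The next level brings another functional on the basis set of the geometry's own level. What does ωB97X-D/def2-SVP give? The climb comes out as a barrier of 17.9 kcal/mol in electronic energy above the separated molecules at ωB97X-D/def2-SVP//B3LYP-D3(BJ)/def2-SVP in the gas phase. The two ends of the step are separated by a -42.2 kcal/mol reaction energy in electronic energy between the separate, relaxed molecules of the two sides at ωB97X-D/def2-SVP//B3LYP-D3(BJ)/def2-SVP in the gas phase. On the barrier, set against B3LYP-D3(BJ)/def2-SVP, ωB97X-D/def2-SVP//B3LYP-D3(BJ)/def2-SVP raises the barrier, counted from the separated molecules, by 4.2 kcal/mol, both in electronic energy in the gas phase.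

One question is left: what happens with that functional on another basis set? At ωB97X-D/def2-TZVP the calculation arrives at a barrier of 20.0 kcal/mol in electronic energy above the separated molecules at ωB97X-D/def2-TZVP//B3LYP-D3(BJ)/def2-SVP in the gas phase. For the ends of the step there is a -37.0 kcal/mol reaction energy in electronic energy between the separate, relaxed molecules of the two sides at ωB97X-D/def2-TZVP//B3LYP-D3(BJ)/def2-SVP in the gas phase. Last comes the shift of the barrier: set against B3LYP-D3(BJ)/def2-SVP, ωB97X-D/def2-TZVP//B3LYP-D3(BJ)/def2-SVP raises the barrier, counted from the separated molecules, by 6.4 kcal/mol, both in electronic energy in the gas phase.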